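Student: Looking only at `[H]/N=[C:3](/C)[C:6](=[O:4])/[CH:9]=[CH:8]/N>>[H]/N=[C:3](/C)[C@@H:8](N)[CH:9]=[C:6]=[O:4]`, how high a barrier and what kind of transition state go with this shift?

Tutor: Let me start where a forecaster started who had the drawn structures and no number. On seeing them, the forecaster thought of a carbon group wandering across a three-atom frame. That much can be read off the drawing. In `[H]/N=[C:3](/C)[C:6](=[O:4])/[CH:9]=[CH:8]/N` the imine carbon C3 is bonded to the carbonyl carbon C6, and C6 is joined through C9 to C8, which bears the amino group. In `[H]/N=[C:3](/C)[C@@H:8](N)[CH:9]=[C:6]=[O:4]` the imine carbon sits on C8. The bond C6-C3 breaks and C3-C8 forms. C6-C9 rises to a double bond, while C9-C8 drops to a single bond. What is left at C6 is a cumulated unit with O4 at its end.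

The forecaster reasoned that the amino group feeds electron density through the double bond toward the carbonyl group, and that this stabilisation would be lost on the way to the product. It thought that the migrating carbon should find a reasonable landing place at the amino-bearing end. Against that, the forecaster argued that a four-centre arrangement would give poor overlap, and that the migrating carbon would have to bridge its old and its new partner. The forecaster judged the cumulated product to be an energetically costly one, so it expected a large barrier. From the product lying above the reactant, the forecaster inferred that the saddle point should look like the product. The new bond should then already be rather short, and the breaking bond was expected to be stretched somewhat beyond it.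

Now to the calculation, geometry before energy. The bond that has to go starts with C6-C3 at 1.53 Å at the reactant end of the path. The optimised saddle point, identified by a single imaginary frequency of 653i cm-1, has C6-C3 at 1.96 Å at the transition state. On this distance, the forecast of 2.10 Å for C6-C3 is 0.14 Å longer than the calculated value and counts as a hit. The other contact of the migrating carbon is found as C3-C8 at 2.13 Å, on its way to C3-C8 at 1.54 Å at the product end of the path. The blind forecast of 2.00 Å for C3-C8 at the transition state is 0.13 Å shorter than the calculated value and counts as a hit. The guess that the breaking bond would be stretched beyond the new one does not hold, however: C3-C8 is the longer at the saddle point.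

Next comes the question of how the climb comes out. A word on conventions: energies are given in electronic energy at ωB97M-V/def2-TZVP//B3LYP-D3(BJ)/def2-SVP in the gas phase, unless something else is named, and a barrier is counted from the minimum at the reactant end of the path. The search along the path yields a 67.7 kcal/mol barrier in electronic energy above the minimum at the reactant end of the path at ωB97M-V/def2-TZVP//B3LYP-D3(BJ)/def2-SVP in the gas phase. For the height, then, the blind forecast of 42.0 kcal/mol for the barrier in electronic energy above the minimum at the reactant end of the path at ωB97M-V/def2-TZVP//B3LYP-D3(BJ)/def2-SVP in the gas phase lies 25.7 kcal/mol under the calculated value.

What remains is where on the path the saddle point stands, and that is a matter of bond orders. Here bond orders are Wiberg bond orders in the IAO basis and charges are IAO charges, at B3LYP-D3(BJ)/def2-SVP. The migrating carbon keeps a bond order of 0.43 for C6-C3 at the transition state and has a bond order of 0.35 for C3-C8. Counted as progress, C6-C3 has covered 55% of the way to its product bond order, and C3-C8 has covered 37% of the way to its product bond order. In the frame, the computed structure has a bond order of 1.52 for C6-C9 and a bond order of 1.09 for C9-C8. Averaged, the two forming and breaking bonds have made 46% of their change in bond order on average. As to the look of the transition state, the blind forecast that the transition state would be late does not hold: the saddle point is central.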